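The isopropyl member: `CC(C)[C@@H:6]([CH:5]=[CH2:9])[O:4][C:7](C)=[CH2:8]>>CC(C)/[CH:6]=[CH:5]\[CH2:9][CH2:8][C:7](C)=[O:4]`

The trimethylsilyl member: `C[Si](C)(C)[C@H:6]([CH:5]=[CH2:9])[O:4][C:7](C)=[CH2:8]>>C[Si](C)(C)/[CH:6]=[CH:5]\[CH2:9][CH2:8][C:7](C)=[O:4]`

The two reactions drawn here belong to one class: read from left to right, each is a Claisen-type [3,3]-sigmatropic rearrangement of an allyl vinyl or allyl aryl ether, sulfide or amine.

The one change between the two drawings sits on C6: the isopropyl member carries an isopropyl group there, joined through a carbon, and the trimethylsilyl member carries a trimethylsilyl group, joined through silicon. C6 also holds one hydrogen and two other links. One runs to O4, the ether oxygen. The other runs to C5, which is double-bonded to the methylene end C9. On the other side of O4 stands C7, which bears a methyl group and is double-bonded to the methylene end C8. Both molecules are therefore ethers with an open chain of six atoms, C8, C7, O4, C6, C5, C9, and a carbon-carbon double bond at each end of it. In both reactions C8-C9 forms and O4-C6 breaks, which joins the two ends of the chain and cuts it at its middle. C7-O4 rises to a double bond, C8-C7 drops to a single bond, C6-C5 rises to a double bond and C5-C9 drops to a single bond. The changed group sits directly on C6, an atom that loses a bond. Each product is a methyl ketone, with C7 as its carbonyl carbon, the two methylene carbons C8 and C9 in a row, and then the new double bond C6-C5, with the group still on C6.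

Gaps of 1.0 kcal/mol or less are left uncalled; the energies at both levels rest on the geometries optimised at B3LYP-D3(BJ)/def2-SVP; either member's barrier starts from the reactant at its lowest located minimum; all barriers here are electronic energies in the gas phase. The members are compared by their boat transition states, and the chair ones are left out.

At B3LYP/def2-SVP the calculation gives 31.8 kcal/mol for the isopropyl member and 30.9 kcal/mol for the trimethylsilyl member; with 0.9 kcal/mol between the two, the barriers are too close to call.

At B3LYP-D3(BJ)/def2-SVP one finds a barrier of 29.0 kcal/mol for the isopropyl member and of 27.2 kcal/mol for the trimethylsilyl member; the gap is 1.8 kcal/mol, and the lower barrier is the trimethylsilyl member's.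

Between B3LYP/def2-SVP and B3LYP-D3(BJ)/def2-SVP the two barriers move by -2.8 kcal/mol (the isopropyl member) and -3.7 kcal/mol (the trimethylsilyl member); the gap, the trimethylsilyl member's barrier less the isopropyl member's, goes from -0.9 kcal/mol to -1.8 kcal/mol: a move of 0.9 kcal/mol.

For the 1,500 pairs counted in this class, which 1,538 reactions make up, a barrier's move has a median size of 3.3 kcal/mol, a gap's move one of 0.5 kcal/mol, and eight of ten gaps move by no more than 1.0 kcal/mol; 877 of the pairs have a gap that is called at B3LYP/def2-SVP: at B3LYP-D3(BJ)/def2-SVP the order is kept in 732 of these, turned round in none and too close to call in 145; this pair is among those counted.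

With a further pair of the class in view, the estimate of the gap at B3LYP-D3(BJ)/def2-SVP is the gap at B3LYP/def2-SVP, to within 1.0 kcal/mol in eight cases of ten; against a gap's 0.5 kcal/mol, a barrier's own median move is 3.3 kcal/mol: twice as much or more; none of these numbers says how accurate either level is.

The gap of this pair moves by 0.9 kcal/mol, which lies within the 1.0 kcal/mol that covers eight cases of ten; the order of the two is too close to call at B3LYP/def2-SVP and called at B3LYP-D3(BJ)/def2-SVP, with the trimethylsilyl member the lower.

How often such an estimate holds was counted on some computed cases of the class; for further cases it may hold less often.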